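`CCC(=O)/[CH:1]=[CH:8]/[O:2][CH2:7]/[CH:4]=[CH:3]/C`

Two bonds define this rearrangement: C1-C3 forms and O2-C7 breaks. The remaining four bonds of the reacting set only shift their order. In the reactant `CCC(=O)/[CH:1]=[CH:8]/[O:2][CH2:7]/[CH:4]=[CH:3]/C`, the oxygen O2 links a vinyl unit, C1 and C8, to an allyl unit, C7, C4 and C3. C1 also carries the propanoyl group, and C3 carries a methyl group. In the product `CCC(=O)[C@H:1]([C@@H:3](C)[CH:4]=[CH2:7])[CH:8]=[O:2]`, C8-O2 rises to a double bond and becomes the aldehyde, C7-C4 rises to a double bond and becomes the terminal vinyl group, C1-C8 drops to a single bond, and C4-C3 drops to a single bond. C1 and C3 both end as stereocentres, joined to each other.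

The reacting atoms C1, C8, O2, C7, C4 and C3 form a ring of six atoms at the transition state, and the optimised structure has it as a chair.

The drawn structures leave several matters open. Where on the path does the transition state lie? How long are C1-C3 and O2-C7 there, and what bond orders do they carry? Does one of the two bonds change before the other? How high is the barrier?

Two conventions are needed to follow the path. For the bonding, bond orders are Wiberg bond orders in the IAO basis. For the energies, barriers are counted from the minimum at the reactant end of the path; unless something else is named they are given in electronic energy, in the gas phase, at B3LYP-D3(BJ)/def2-SVP.

The place to look at is the top of the profile, with the carbon-carbon contact and the carbon-oxygen link as the two things to watch. In the calculation, at 38% of the stretch of the path in which the bonds change the electronic energy at B3LYP-D3(BJ)/def2-SVP in the gas phase is 27.3 kcal/mol above the minimum at the reactant end of the path, with C1-C3 at 2.41 Å (bond order 0.26), O2-C7 at 2.00 Å (0.36). As for the saddle point, the transition state comes at 38% of the stretch of the path in which the bonds change. The climb comes out as a 27.3 kcal/mol barrier in electronic energy above the minimum at the reactant end of the path at B3LYP-D3(BJ)/def2-SVP in the gas phase. A single-point energy on the same geometry yields a 32.3 kcal/mol barrier in electronic energy above the minimum at the reactant end of the path at ωB97M-V/def2-TZVP//B3LYP-D3(BJ)/def2-SVP in the gas phase. Such figures are model values for a single path.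

The question of sequence is answered by the bond orders along the whole path: along the path O2-C7 changes before C1-C3.

Beyond the saddle point, the matter of interest is what remains of the link between the oxygen and the methylene carbon, and how close the two carbon termini stand to each other. On the product side, at 74% of the stretch of the path in which the bonds change the electronic energy at B3LYP-D3(BJ)/def2-SVP in the gas phase is 15.9 kcal/mol above the minimum at the reactant end of the path, with C1-C3 at 1.97 Å (bond order 0.68), O2-C7 at 2.36 Å (0.08).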